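`[RhH:5]<-1(<-[C-]#[O+])(<-[P:4](C2CCCCC2)(C2CCCCC2)C2CCCCC2)(<-[C-]#[O+])<-[CH:2]([C@@H](O)C2=CC(=O)c3c(cccc3)C2=O)=[CH2:1]1`

The organic partner is a quinone ring with a benzene ring fused to it; one ring carbon carries a carbinol carbon with a hydroxyl group, and that carbinol carbon carries the alkene C2-C1, held side-on by Rh5.

`[RhH:5]<-1(<-[C-]#[O+])(<-[P:4](C2CCCCC2)(C2CCCCC2)C2CCCCC2)(<-[C-]#[O+])<-[CH:2]([C@@H](O)C2=CC(=O)c3c(cccc3)C2=O)=[CH2:1]1>>[Rh:5](<-[P:4](C1CCCCC1)(C1CCCCC1)C1CCCCC1)([C@H:2]([C@H](C1C(c2ccccc2C(C=1)=O)=O)O)[CH3:1])(<-[C-]#[O+])<-[C-]#[O+]`

The step is a hydride shift from rhodium to the end carbon of a bound alkene. The ligands on Rh5 at the start include tricyclohexylphosphine and two carbon monoxide ligands, and H5 sits on the metal as well. Behind both geometries and energies stands OrbMol v2 (a neural network potential). In the drawing C1-H5 forms while Rh5-H5 and Rh5-C1 break. At the end C1 is a methyl group, and Rh5 holds C2, the phosphorus P4 and both carbon monoxide ligands, with the hydroxyl group and the quinone ring still in place on the carbinol carbon. One arrangement of the ligands was computed.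

Working from a note on the starting form, the drawing and the kind of step, with no number in hand, the forecaster read the start as a crowded, saturated metal centre, with the alkene lying in the equatorial plane and H5 axial, roughly perpendicular to the C2-C1 axis. The alkene therefore had to turn about its hold on the metal before H5 could reach C1, and that turn was judged to cost back-donation from Rh5, all the dearer with the carbon monoxide ligands competing for the same density, so that much of the barrier was paid before any hydrogen moved. The phosphine, a strong donor, seemed to make H5 fairly hydridic and to keep the metal rich in electrons. The electron-poor quinone-bearing substituent was thought to hold the alkene well, adding a little to the cost of the turn, yet also to polarise the alkene and to support the growing Rh5-C2 bond. Putting rhodium on the substituted carbon beside the bulky phosphine added strain, and the forecaster pushed the figure a little above a typical barrier for such shifts. The end was pictured as an unsaturated alkyl, perhaps helped by a weak contact from a carbon-hydrogen bond or from the hydroxyl or quinone oxygen, and swapping a metal-hydrogen bond and the alkene hold for carbon-hydrogen and metal-carbon bonds looked mildly downhill, tempered by the congested branched alkyl. The saddle point was pictured as early to central, a tight ring of Rh5, C2, C1 and H5, with Rh5-H5 stretched only a little and C1-H5 still long and partly formed.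

Now the calculation. OrbMol v2 imitates ωB97M-V/def2-TZVPD, and a small network trained at that level on like steps corrected the electronic energies. At the start the alkene lies across the line from Rh5 to H5, so its turn is part of the climb. The scale is gas-phase electronic energy, from the first minimum. The step costs a climb of 14.6 kcal/mol to the saddle point. A single initial conformer lies behind the barrier. For the barrier the guess came to 12.0 kcal/mol, 2.6 kcal/mol too low. The end lies 8.1 kcal/mol below the start, and the end faces a return barrier of 22.7 kcal/mol. On the end minus the start the forecaster said -4.0 kcal/mol, which is 4.1 kcal/mol too high.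

Now the geometry, bond by bond. Rh5-H5 is 1.55 Å at the start and 1.62 Å in the transition structure. The guess for Rh5-H5 in the transition state, 1.63 Å, ended up 0.01 Å too long. C1-H5 runs from 1.57 Å at the saddle point to 1.09 Å at the end. On C1-H5 at the saddle point the forecaster gave 1.68 Å, which is 0.11 Å too long. At the transition state Rh5-C1 stands at 2.23 Å, and Rh5-C2 stands at 2.14 Å in the transition structure. At the transition state the angle Rh5-H5-C1 comes to 89°, and the angle C2-Rh5-H5 measures 75° at the saddle point. C2-C1 moves from 1.39 Å at the start to 1.43 Å in the transition structure and to 1.53 Å at the end. Rh5-P4 passes from 2.43 Å at the start to 2.38 Å at the transition state. One note for the energies: the electronic energies contain no zero-point energy, while a hydrogen moves in this step. Just this one step of the cycle was calculated.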